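`C[c:8]1[n:7][n:5][cH:10][n:1][n:2]1.C1CC1[CH:11]=[CH2:4]`

Look first at what is drawn. In both reactions the six-membered ring `C[c:8]1[n:7][n:5][cH:10][n:1][n:2]1` meets a terminal alkene. The ring holds four nitrogens, C8 carries the methyl group and C10 carries a hydrogen. The alkene has a methylene end, C4, and a substituted carbon, C11. What differs between the two reactions? Only the group on C11: a cyclopropyl ring in `[CH2:4]=[CH:11]C1CC1`, a propyl chain in `[CH2:4]=[CH:11]CCC`. How close is that group to the reaction? It sits directly on a reacting atom. You can see that two bonds form, C8-C11 and C10-C4, while C11-C4 drops to a single bond.

What would a forecaster make of this change? The forecaster reasoned that the barrier should depend on how well the alkene can pass electrons into the ring. It expected a propyl chain to donate only weakly. It expected a cyclopropyl ring to conjugate with the double bond through its bent bonds. The forecaster concluded that the cyclopropyl member should have the lower barrier, and it guessed a size for the gap.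

What follows is electronic energy at ωB97M-V/def2-TZVP on geometries from B3LYP-D3(BJ)/def2-SVP in the gas phase wherever nothing else is named, with each barrier counted from the separated molecules. On the order of the two barriers, the blind forecast that the cyclopropyl member would have the lower barrier does not hold: the barrier in electronic energy above the separated molecules at ωB97M-V/def2-TZVP//B3LYP-D3(BJ)/def2-SVP in the gas phase for the propyl member, 13.1 kcal/mol, is lower than that for the cyclopropyl member, 14.2 kcal/mol. For the size of the gap, the blind forecast of 1.5 kcal/mol for the gap by which the cyclopropyl member would lie below the other, both barriers taken in electronic energy above the separated molecules at ωB97M-V/def2-TZVP//B3LYP-D3(BJ)/def2-SVP in the gas phase, came out 2.6 kcal/mol too large. Swap the cyclopropyl group for the propyl group on C11, and the barrier in electronic energy above the separated molecules at ωB97M-V/def2-TZVP//B3LYP-D3(BJ)/def2-SVP in the gas phase of the propyl member lies 1.1 kcal/mol below that of the cyclopropyl member.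

So what do you find at the two transition states? By bond order is meant the Wiberg bond order in the IAO basis, by charge the IAO charge, at B3LYP-D3(BJ)/def2-SVP. The transition state is early in both members. You ask about C8-C11 at the carbon with the group, then about C10-C4, and then about the four carbons at the ends of these bonds. Here the two members are about the same in the share of its change in bond order that C8-C11 has made, the share of its change in bond order that C10-C4 has made, the charge on C8, the charge on C10, the charge on C11 and the charge on C4, all at the transition state.

And where does the step end? In the bridged product, the reaction energy in electronic energy between the separate, relaxed molecules of the two sides at ωB97M-V/def2-TZVP//B3LYP-D3(BJ)/def2-SVP in the gas phase for the cyclopropyl member, -25.9 kcal/mol, and that for the propyl member, -26.4 kcal/mol, are about the same. A second look at the two barriers comes from the geometry calculation itself, where the barrier in electronic energy above the separated molecules at B3LYP-D3(BJ)/def2-SVP in the gas phase for the cyclopropyl member, 10.0 kcal/mol, and that for the propyl member, 9.2 kcal/mol, are about the same.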